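`CCOC(=O)[C@@H:9]([CH:7]=[CH2:2])[N+:1](C)(C)[O-:3]`

C9 carries an ester group, one hydrogen, the alkene carbons C7 and C2, and the nitrogen N1. N1 bears two methyl groups and the oxygen O3; it is drawn with a positive formal charge, and O3 with a negative one. As drawn, the step is `CCOC(=O)[C@@H:9]([CH:7]=[CH2:2])[N+:1](C)(C)[O-:3]>>CCOC(=O)/[CH:9]=[CH:7]/[CH2:2][O:3][N:1](C)C`. As drawn, from left to right, this step is a [2,3]-Meisenheimer rearrangement of an allylic amine oxide.

Which bonds must change? Reading from left to right, C2-O3 forms and C9-N1 breaks. C2-C7 drops to a single bond, and C7-C9 rises to a double bond. The ester group on C9 then stands on that new double bond, and the formal charges on N1 and O3 are gone from the product.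

What would one expect from these structures alone? The forecaster mistakenly reasoned that a weak, polarized nitrogen-oxygen bond would give way to a strong carbon-oxygen bond at C2; in fact N1-O3 stays, and the bond that breaks is C9-N1. It reasoned that N1 would keep a lone pair (a mistake, as N1 has none in the amine oxide and gains one in the step) and that losing the charge separation would add to the drive. The forecaster expected the ester group to sit in conjugation with the new double bond in the product. One would therefore expect a step that runs downhill. The forecaster expected ester conjugation and the weak nitrogen-oxygen bond, which it wrongly took to give way, to lower the barrier; it expected the partial loss of the C2-C7 double bond to raise it.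

Before any height is quoted, what exactly is being counted? Energies are given in electronic energy at ωB97M-V/def2-TZVP//B3LYP-D3(BJ)/def2-SVP in the gas phase and a barrier is counted from the reactant at its lowest located minimum, unless something else is named. How high, then, is the saddle point? The calculation gives a barrier of 12.1 kcal/mol at ωB97M-V/def2-TZVP//B3LYP-D3(BJ)/def2-SVP in the gas phase, in electronic energy, above the reactant at its lowest located minimum. The blind forecast of 22.0 kcal/mol for the barrier in electronic energy above the reactant at its lowest located minimum at ωB97M-V/def2-TZVP//B3LYP-D3(BJ)/def2-SVP in the gas phase proved 9.9 kcal/mol too high.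

Is there another place to count from? The reactant end of the path is a starting point of its own, and there the computed climb comes to a barrier of 9.7 kcal/mol at ωB97M-V/def2-TZVP//B3LYP-D3(BJ)/def2-SVP in the gas phase, in electronic energy, above the minimum at the reactant end of the path.

Does the height stay put when the method changes on one set of structures? One set of structures, the saddle point and the minima on both sides as optimised at B3LYP-D3(BJ)/def2-SVP, gives a barrier in electronic energy above the reactant at its lowest located minimum in the gas phase of 3.2 kcal/mol at B3LYP-D3(BJ)/def2-SVP, 3.8 kcal/mol at B3LYP-D3(BJ)/6-31G(d), 9.9 kcal/mol at ωB97X-D/6-311+G(d,p), 10.0 kcal/mol at ωB97X-D/def2-TZVP and 12.1 kcal/mol at ωB97M-V/def2-TZVP. What does each move away from the geometry's own level amount to? With B3LYP-D3(BJ)/def2-SVP as the reference, B3LYP-D3(BJ)/6-31G(d)//B3LYP-D3(BJ)/def2-SVP moves the barrier, counted from the reactant at its lowest located minimum, by no more than 0.6 kcal/mol, in electronic energy in the gas phase: the two values count as about the same. Next, with B3LYP-D3(BJ)/def2-SVP as the reference, ωB97X-D/6-311+G(d,p)//B3LYP-D3(BJ)/def2-SVP gives a barrier, counted from the reactant at its lowest located minimum, that is 6.7 kcal/mol higher, in electronic energy in the gas phase. Likewise, with B3LYP-D3(BJ)/def2-SVP as the reference, ωB97X-D/def2-TZVP//B3LYP-D3(BJ)/def2-SVP gives a barrier, counted from the reactant at its lowest located minimum, that is 6.8 kcal/mol higher, in electronic energy in the gas phase.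

Where does the step lead? The path shows a -18.7 kcal/mol reaction energy at ωB97M-V/def2-TZVP//B3LYP-D3(BJ)/def2-SVP in the gas phase, in electronic energy, between the minima at the two ends of the path. The same path has a -21.3 kcal/mol reaction energy at B3LYP-D3(BJ)/def2-SVP in the gas phase, in electronic energy, between the minima at the two ends of the path. The step has a -16.7 kcal/mol reaction energy at ωB97M-V/def2-TZVP//B3LYP-D3(BJ)/def2-SVP in the gas phase, in electronic energy, between the reactant and the product, each at its lowest located minimum. The blind forecast of -27.0 kcal/mol for the reaction energy in electronic energy between the reactant and the product, each at its lowest located minimum at ωB97M-V/def2-TZVP//B3LYP-D3(BJ)/def2-SVP in the gas phase proved 10.3 kcal/mol too low.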